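`C/[N:1]=[C:3](\C)[O:8][C:2](=O)c1ccoc1`

You are looking for two bonds in this reaction, one to make between N1 and C2 and one to break between O8 and C2: `C/[N:1]=[C:3](\C)[O:8][C:2](=O)c1ccoc1>>C[N:1]([C:3](C)=[O:8])[C:2](=O)c1ccoc1`. The step drawn here, read from left to right, is a Mumm rearrangement. What is the starting molecule? It is an isoimide: N1 carries a methyl group and a double bond to C3, and C3 carries a methyl group of its own and a single bond to O8. O8 is also bonded to C2, the carbon of a carbonyl group, whose remaining partner is a furan ring. Where is that ring attached? Through a ring carbon one atom removed from the ring oxygen. And the product? It is an imide, with three groups on N1: the methyl group, the acetyl group built on C3, and the furan-bearing carbonyl group on C2. What does the change of partner at C2 mean for C3? C3-O8 rises to a double bond, and C3-N1 drops to a single bond. O8 ends as the carbonyl oxygen of the acetyl group. Each barrier stands above the reactant at its lowest located minimum; all barriers rest on electronic energies from B3LYP-D3(BJ)/def2-SVP; the geometries are those optimised in the gas phase, and a solvent model enters by single-point energies on them. This step has a barrier of 20.2 kcal/mol in a conductor-like polarizable continuum model of acetonitrile and one of 19.7 kcal/mol in the SMD (solvation model based on density) continuum model of acetonitrile, and the shift is -0.5 kcal/mol. Across the 155 steps counted in this class, the median shift of the barrier is -0.5 kcal/mol; eight of ten lie between -0.8 kcal/mol and -0.3 kcal/mol; this step, itself counted, lies within that span. When a further step of the class is taken up, its barrier in the conductor-like model of acetonitrile less 0.5 kcal/mol stands for the one in the SMD model of acetonitrile, in most cases within 0.3 kcal/mol, the farthest that the span runs from its median; that margin is on the change of model alone; more than half of the median shift is margin here (0.3 kcal/mol of 0.5 kcal/mol): the direction carries to a further step, the size much less so. For the step at hand, 20.2 kcal/mol less 0.5 kcal/mol gives 19.7 kcal/mol, the very value computed in the SMD model of acetonitrile, to the tenth; with nothing taken off the gap would be 0.5 kcal/mol.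

How often such an estimate holds was counted on some computed cases of the class; for further cases it may hold less often.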